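The groups on the reacting atoms can be read straight off the drawn step, `CO[CH2:9][C@@H:4](C)[O:8][CH:3]=[O:1]>>CO/[CH:9]=[CH:4]/C.[O:8]=[CH:3][OH:1]`. C9 is a methylene carbon: it carries a methoxy group, the hydrogen H9 and one further hydrogen, and it is joined to C4. C4 carries a methyl group, one hydrogen and the oxygen O8, and it is drawn as a stereocentre. O8 links C4 to C3, the carbon of a formate group, and C3 carries one hydrogen and the carbonyl oxygen O1.

The step drawn here, read from left to right, is an ester pyrolysis (syn elimination of an acid from a carboxylic or carbonic ester).

The left side is one molecule, `COC[C@@H](C)OC=O`, the formate ester of a secondary alcohol with a methoxy group on the neighbouring carbon. The right side is two molecules: `C/C=C/OC`, an enol ether, and `O=CO`, formic acid.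

Now follow the hydrogen. H9 leaves C9 and ends up on O1, the carbonyl oxygen of the formate group. The H9-C9 bond breaks, and H9-O1 is the new bond. At the neighbouring carbon, C4-O8 breaks, and this parts the formate unit from the carbon chain.

Between the two carbons left behind, C9-C4 rises to a double bond. Inside the formate unit the two oxygens trade roles: O8-C3 rises to a double bond, and C3-O1 drops to a single bond, with O1 now the hydroxyl oxygen of the acid. C3 keeps its hydrogen from one side of the drawing to the other.

The groups on the carbons stay where they are. The methoxy group remains on C9 and the methyl group remains on C4, and both end up on the new double bond, which is drawn trans. C4 starts as a stereocentre and ends as an alkene carbon. The drawn step carries all six bond changes, and at the saddle point the reacting atoms H9, O1, C3, O8, C4 and C9 form a ring of six atoms.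

Energies are electronic, at B3LYP-D3(BJ)/def2-SVP in the gas phase, counted from the minimum at the reactant end of the path; how far a bond has come means the share made of its change in Wiberg bond order between the path's two ends. 44.9 kcal/mol is the barrier, +7.3 kcal/mol the reaction energy. The saddle point in numbers: H9-O1 1.36 Å (bond order 0.32), H9-C9 1.28 Å (bond order 0.51) and C4-O8 2.12 Å (bond order 0.28). 52%: so far, on the mean, the three forming and breaking bonds have come at the saddle point; over 208 steps of the class, computed alike, the median is 53%, and the middle eight tenths run from 50% to 55%: this step lies inside that span. Halved at the median of their reaction energies, +8.8 kcal/mol, these steps show a median of 52% at the saddle points of the less uphill half and of 53% in the other half: within a point of each other: in this class the two halves do not part; this step is of the less uphill half. From class to class: of the 154 classes computed alike, the third whose median reaction energies are the most downhill (-108.0 kcal/mol to -35.0 kcal/mol) has its classes' saddle points at a median of 26%, the middle third 39%, the third at the uphill end (-10.0 kcal/mol to +38.3 kcal/mol) 51%; this step's class, at +8.8 kcal/mol, is of the last third; for related steps textbooks know this direction, the more downhill the earlier the saddle point, as the Hammond postulate. A next step of this step's class has 3 points to allow for around the class's median: eight of ten or more of its steps keep within that.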